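`N#CC[N:7]=[N+:6]=[N-:1].COC[C:4](C)=[CH2:5]>>COC[C@:4]1(C)[N:7](CC#N)[N:6]=[N:1][CH2:5]1`

`N#CC[N:7]=[N+:6]=[N-:1].C[C:4](C)=[CH2:5]>>C[C:4]1(C)[N:7](CC#N)[N:6]=[N:1][CH2:5]1`

As drawn, from left to right, either reaction is a 1,3-dipolar cycloaddition of an azide to an alkene.

The single change between the two structures stands on C4: the methoxymethyl member carries a methoxymethyl group there, and the methyl member carries a methyl group in its place. In each alkene, C4 also holds a methyl group that is common to both members. The alkene of the methyl member is thus isobutene, and that of the methoxymethyl member is methallyl methyl ether. The methoxymethyl group is joined to C4 through its methylene carbon, and an ether oxygen links that carbon to a terminal methyl group. C5, the other alkene carbon, is an unsubstituted methylene end. The partner in both reactions is cyanomethyl azide, whose azide chain runs N7, N6, N1: N7 bears the cyanomethyl group, and N1 is the terminal nitrogen. Two bonds form, N7-C4 and N1-C5. C4-C5 drops to a single bond, and N7-N6 drops to a single bond. The varied group sits directly on C4, an atom that gains a bond. Each product is a triazoline, a five-membered ring of N7, N6, N1, C5 and C4, with a double bond between N6 and N1. In this ring N7 bears the cyanomethyl group, and C4 bears the common methyl group and the varied group.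

A barrier means, for both members, the height above the separated molecules; the level B3LYP-D3(BJ)/def2-SVP and the gas phase hold for every barrier here; no structure is optimised anew for the other kind of energy: geometries and harmonic frequencies are those of B3LYP-D3(BJ)/def2-SVP; two barriers that lie 1.0 kcal/mol or less apart count as too close to call; for the free energies every molecule counts as an ideal gas at 1 atm and 298.15 K; two freely moving molecules have become one body at the saddle point, which trades translation and rotation for vibration, and the free energy counts this trade where the electronic energy does not.

In electronic energy one finds a barrier of 6.5 kcal/mol for the methoxymethyl member and of 12.2 kcal/mol for the methyl member; the methoxymethyl member's is the lower by 5.7 kcal/mol.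

For the methoxymethyl member the barrier in free energy is 22.1 kcal/mol, for the methyl member it is 25.6 kcal/mol; the methoxymethyl member's is the lower by 3.5 kcal/mol.

Going from electronic energy to free energy, the barrier of the methoxymethyl member moves by +15.6 kcal/mol, that of the methyl member by +13.4 kcal/mol; the methyl member's barrier less the methoxymethyl member's makes a gap of +5.7 kcal/mol before the change and of +3.5 kcal/mol after, a move of 2.2 kcal/mol.

For the 490 pairs counted in this class, which 505 reactions make up, a single barrier moves by a median of 13.8 kcal/mol, the gap of a pair by a median of 0.5 kcal/mol, signs left aside; eight of ten gaps keep within 1.0 kcal/mol; where the gap is called in electronic energy, in 278 pairs, the order holds in free energy in 222, turns in none and is too close to call in 56; this pair is among those counted.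

Turning to a further pair of the class, carry the gap over from electronic energy to free energy unchanged and allow 1.0 kcal/mol, which covers eight cases of ten; the barriers themselves move at least twice as far: 13.8 kcal/mol in the median against 0.5 kcal/mol; none of these numbers says how accurate the harmonic treatment is.

This pair's gap moves by 2.2 kcal/mol, beyond the 1.0 kcal/mol that eight of ten keep; the methoxymethyl member has the lower barrier in electronic energy and in free energy alike: the order holds.

How often such an estimate holds was counted on some computed cases of the class; for further cases it may hold less often.

B3LYP-D3(BJ)/def2-SVP puts the electronic barriers too low: on the same geometries ωB97M-V/def2-TZVP gives 14.0 kcal/mol for the methoxymethyl member and 18.9 kcal/mol for the methyl member.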